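`O=[N+]([O-])[C:4]1=[CH:9][C@H:3]2O[C@@H:5]1[CH:6]=[CH:1]2`

The nitro group sits on C4, one of the two carbons of a double bond in `O=[N+]([O-])[C:4]1=[CH:9][C@H:3]2O[C@@H:5]1[CH:6]=[CH:1]2`, and C4 carries no hydrogen. Its partner in that double bond, C9, carries one hydrogen. C4 is bonded to the bridgehead carbon C5, and C9 is bonded to the other bridgehead carbon, C3. Each bridgehead carries one hydrogen and is bonded to the bridging oxygen, so that oxygen stands on the carbons next to C4 and C9, one bond away from each bridgehead. The third link between the bridgeheads is the second double bond, between C1 and C6, with one hydrogen on each carbon and no further group. C1 is bonded to C3, and C6 is bonded to C5. The bicycle has seven ring atoms: six carbons and one oxygen. It contains one six-membered ring of carbon alone and two five-membered rings that each include the oxygen.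

The reaction as drawn is `O=[N+]([O-])[C:4]1=[CH:9][C@H:3]2O[C@@H:5]1[CH:6]=[CH:1]2>>O=[N+]([O-])[C:4]#[CH:9].o1[cH:3][cH:1][cH:6][cH:5]1`.

As drawn, from left to right, this step is a retro-Diels-Alder loss of an alkyne from a 7-oxanorbornadiene to a furan.

Two bonds break here, C3-C9 and C5-C4, and no new bond forms between atoms that were apart. The two are different as drawn: C5-C4 ends at the carbon with the nitro group, and C3-C9 ends at the carbon with the hydrogen. Both bridgeheads stay bonded to the oxygen, and the two carbon-oxygen bonds stay in place.

C4 and C9 leave as one unit, `O=[N+]([O-])[C:4]#[CH:9]`. In this unit, C4-C9 rises to a triple bond. The nitro group stays on C4, and the hydrogen stays on C9.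

The other four carbons remain with the oxygen and make up `o1[cH:3][cH:1][cH:6][cH:5]1`. This product is a five-membered ring of four carbons and one oxygen, with one hydrogen on each carbon. Written with localised bonds, C3-C1 rises to a double bond and C6-C5 rises to a double bond. C1-C6 drops to a single bond. Every atom of the reactant ends up in one of the two products.

Counted from the minimum at the reactant end of the path, the energies are electronic, at B3LYP-D3(BJ)/def2-SVP in the gas phase; how far a bond has come is measured by the share made of its change in Wiberg bond order from end to end of the path. The step has a barrier of 40.6 kcal/mol and a reaction energy of +23.1 kcal/mol. At the saddle point C3-C9 measures 2.13 Å (bond order 0.40) and C5-C4 measures 2.22 Å (bond order 0.31). On the mean the two breaking bonds have come 63% of their way at the saddle point; the 90 steps of its class computed alike show a median of 60%, eight of ten between 59% and 62%: this step lies at the upper edge of that span, within a point of its end. Up to a reaction energy of +11.2 kcal/mol, their median, these steps make up the less uphill half, with saddle points at a median of 60%; the other half at 61%: within a point of each other: in this class the two halves do not part; this step is of the more uphill half. From class to class: of the 87 classes computed alike, the third whose median reaction energies are the most downhill (-107.9 kcal/mol to -31.5 kcal/mol) has its classes' saddle points at a median of 27%, the middle third 39%, the third at the uphill end (-9.5 kcal/mol to +39.7 kcal/mol) 51%; this step's class, at +11.2 kcal/mol, is of the last third; for related steps textbooks know this direction, the more downhill the earlier the saddle point, as the Hammond postulate. On a next step of this step's class allow for 2 points to either side of the class's median: eight of ten or more of its steps lie within that.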